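Take the reaction as drawn, and look at what sits on and next to the reacting atoms: `CC(C)(C)[CH:6]=[C:8]=O.BrC=[C:5]=[O:7]>>CC(C)(C)[C@H:6]1[C:8](=O)[O:7]/[C:5]1=C/Br`. The step drawn here, read from left to right, is a [2+2] cycloaddition of two ketenes to a 4-alkylidene beta-lactone (the diketene type).

On the left you have tert-butylketene and bromoketene. What sits at C6? A tert-butyl group and one hydrogen, and C6 is double-bonded to C8. C8 is the ketene carbon of this molecule, and it carries an unlabelled oxygen through a second double bond. Now turn to the other molecule. Its ketene carbon is C5, double-bonded to O7 on one side and to an unlabelled carbon on the other. That unlabelled carbon bears the bromine and one hydrogen. You will notice that the tert-butyl group stands directly on a reacting atom, while the bromine stands one atom away from C5.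

Which bonds change? Two bonds form, one at each end of the pairing. C6-C5 forms and joins carbon to carbon. C8-O7 forms and joins carbon to oxygen. Two drawn double bonds change as well: C6-C8 drops to a single bond, and C5-O7 drops to a single bond.

And what is new in the product? It holds a four-membered ring. The ring members are C6, C8, O7 and C5. C8 bears its unlabelled oxygen as a carbonyl group outside the ring, and C5 bears an exocyclic double bond to the bromine-bearing carbon. C6 bears the tert-butyl group and its hydrogen, and it is drawn with a defined configuration.

The geometries come from B3LYP-D3(BJ)/def2-SVP; the barriers, electronic energies in the gas phase, count from the separated molecules. This step's barrier is 16.7 kcal/mol at B3LYP-D3(BJ)/def2-SVP and 18.8 kcal/mol at ωB97M-V/def2-TZVP: it moves by +2.1 kcal/mol. For that change the class's median is +2.4 kcal/mol over 266 steps computed alike; eight of ten lie between +0.7 kcal/mol and +3.4 kcal/mol; this step lies inside that span. For a next step of this class computed alike: add the class's median to the barrier at B3LYP-D3(BJ)/def2-SVP and allow for 1.7 kcal/mol: so near the sum came to the barrier at ωB97M-V/def2-TZVP in eight of ten or more of these steps. This step's own sum, 19.1 kcal/mol, misses its barrier at ωB97M-V/def2-TZVP by 0.3 kcal/mol: within the allowance.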